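`CC(C)O[CH2:5][CH2:8][O:7][C:1](C)=[O:6]`

A ring of six reacting atoms, H5, C5, C8, O7, C1 and O6, stands at the saddle point of this step, and each bond that changes is one of the bonds of that ring: `CC(C)O[CH2:5][CH2:8][O:7][C:1](C)=[O:6]>>C[C:1]([OH:6])=[O:7].CC(C)O[CH:5]=[CH2:8]`. The step drawn here, read from left to right, is an ester pyrolysis (syn elimination of an acid from a carboxylic or carbonic ester). The reactant is an acetate ester whose alcohol part is a two-carbon chain ending in an isopropyl ether. C1 is the carbon at the centre of the ester group: it bears a methyl group, the double-bonded oxygen O6 and the single-bonded oxygen O7. O7 links C1 to the methylene carbon C8, which bears two hydrogens and is bonded to C5. C5 is the second methylene carbon of the chain; its substituents are the oxygen of the isopropoxy group, H5 and one other hydrogen. Counted along the chain, O6 and C5 are four bonds apart. At the saddle point, the methyl group on C1 and the isopropoxy group on C5 stand outside the ring of reacting atoms. Two bonds break, H5-C5 and C8-O7, and the reactant divides into two molecules. One of them is acetic acid, with H5-O6 as its new bond: C1-O6 drops to a single bond, O7-C1 rises to a double bond, and C1 keeps its methyl group. The other is isopropyl vinyl ether, in which C5-C8 rises to a double bond. C5 now bears the ether oxygen and one hydrogen, and C8 is a methylene end with its two hydrogens. Counted from the reactant at its lowest located minimum; in this class one molecule passes through the saddle point; all at B3LYP-D3(BJ)/def2-SVP in the gas phase, the geometries and harmonic frequencies too. Vibrations keep half a quantum each even at absolute zero: the zero-point energy; its change on the way to the saddle point goes into the barrier. A correction of -5.1 kcal/mol leads from 50.7 kcal/mol in electronic energy to 45.6 kcal/mol with zero-point energy. Over 208 counted reactions of the class: a median of -4.7 kcal/mol, -5.1 kcal/mol to -4.2 kcal/mol for four in five. Taking 4.7 kcal/mol off the electronic barrier of each of these reactions gave the one with zero-point energy to within 0.5 kcal/mol in at least four cases in five: the margin to keep. 50.7 kcal/mol less 4.7 kcal/mol leaves 46.0 kcal/mol; computed: 45.6 kcal/mol; the gap, 0.4 kcal/mol, lies inside the margin.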